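How high is the barrier of this step, and what does its transition state look like?

Begin with what the forecaster could see, and what not: it had the structures, the bonds that change, the level and the medium, and it had no number of the calculation. The step as drawn is `CC[C:5](CC)([CH2:9]C=O)[S@:1](C)=[O:2]>>CC[C:5](CC)=[CH:9]C=O.C[S:1][OH:2]`. As drawn, from left to right, this step is a sulfoxide syn elimination. Read the left side atom by atom. C5 carries two ethyl groups and S1, S1 carries a methyl group and O2, and C9 carries H9 and the aldehyde group. H9-O2 forms, H9-C9 breaks and C5-S1 breaks, C9-C5 rises to a double bond, and S1-O2 drops to a single bond.

The forecaster reasoned that O2 would reach back for H9 as C5-S1 loosened, all in one motion. It expected no charged intermediate. The forecaster thought the barrier would depend on how easily the cyclic geometry was reached and how easily H9 and the sulfur left. The forecaster reasoned that the two ethyl groups on C5 would ease the loss of sulfur. It argued that H9 would be acidic beside the aldehyde group, and that negative character on C9 would spread into the carbonyl. The forecaster concluded that both features would ease the barrier. It expected C5-S1 to be stretched but unbroken at the transition state. The forecaster thought the new bond from O2 to H9 would be well on its way, and it reasoned that the acidity of H9 would push the transfer along. The forecaster judged that breaking and forming would balance, and that the transition state would be central.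

Now to the calculation. The saddle point has a single imaginary frequency of 1291i cm-1. H9-O2 makes up 47% of the stretching of the three forming and breaking bonds in the imaginary mode, and H9-C9 makes up 53% of the stretching of the three forming and breaking bonds in the imaginary mode. C5-S1 makes up 0% of the stretching of the three forming and breaking bonds in the imaginary mode.

What do the bonds measure? The new bond to hydrogen ends with H9-O2 measuring 0.97 Å at the product end of the path, and the computed saddle point has H9-O2 measuring 1.21 Å at the transition state. The forecast of 1.35 Å for H9-O2 came out 0.14 Å too long. The bond that hydrogen leaves goes from H9-C9 measuring 1.12 Å at the reactant end of the path to H9-C9 measuring 1.42 Å at the transition state. The bond to sulfur begins with C5-S1 measuring 1.92 Å at the reactant end of the path, and then comes C5-S1 measuring 2.15 Å at the transition state. The forecast of 2.35 Å for C5-S1 came out 0.20 Å too long. The optimised structure also has an angle H9-C9-C5-S1 of 14° at the transition state.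

How far has each bond come? A word on the measures: the charges are IAO charges and the bond orders are of Wiberg's kind, in the IAO basis, at B3LYP-D3(BJ)/def2-SVP. The calculation places H9-O2 with a bond order of 0.47 at the transition state, H9-C9 with a bond order of 0.40 and C5-S1 with a bond order of 0.60. Beside them stands C9-C5 with a bond order of 1.16. H9-O2 has covered 53% of the way to its product bond order, and H9-C9 has covered 55% of the way to its product bond order. C5-S1 has covered 24% of the way to its product bond order. On average the three forming and breaking bonds stand at 44% of their change in bond order. The blind forecast that the transition state would be central holds: the transition state is central. Along the path the bonds change in one stage, and along the path H9-C9 and H9-O2 change together. Along the path C5-S1 lags behind H9-C9.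

What of the charges on the departing pair? Sulfur and its oxygen begin with S1 with a charge of 0.98 e at the reactant end of the path and O2 with a charge of -0.87 e, and then come S1 with a charge of 0.76 e at the transition state and O2 with a charge of -0.70 e.

That leaves the energies. Unless something else is named, barriers are counted from the reactant at its lowest located minimum and given in electronic energy, in the gas phase, at ωB97M-V/def2-TZVP//B3LYP-D3(BJ)/def2-SVP. For the overall step, the calculation has a reaction energy that comes to 12.3 kcal/mol in electronic energy between the separate, relaxed molecules of the two sides at ωB97M-V/def2-TZVP//B3LYP-D3(BJ)/def2-SVP in the gas phase. A continuum medium enters next: at B3LYP-D3(BJ)/def2-SVP, in electronic energy, the SMD (solvation model based on density) continuum model of acetonitrile in place of the gas phase raises the barrier, counted from the reactant at its lowest located minimum, by 1.4 kcal/mol. The other medium is toluene: at B3LYP-D3(BJ)/def2-SVP, in electronic energy, the SMD (solvation model based on density) continuum model of toluene in place of the gas phase moves the barrier, counted from the reactant at its lowest located minimum, by 0.5 kcal/mol: the two values count as about the same. Back in the gas phase, for the climb itself, keeping the structures of the saddle point and of the minima on both sides as B3LYP-D3(BJ)/def2-SVP gave them, the barrier in electronic energy above the reactant at its lowest located minimum in the gas phase is 12.2 kcal/mol at B3LYP-D3(BJ)/def2-SVP, 15.9 kcal/mol at B3LYP-D3(BJ)/6-31G(d), 17.1 kcal/mol at PBE0-D3(BJ)/def2-TZVP, 16.9 kcal/mol at ωB97X-D/6-311+G(d,p) and 20.2 kcal/mol at ωB97M-V/def2-TZVP. The blind forecast of 23.0 kcal/mol for the barrier in electronic energy above the reactant at its lowest located minimum at ωB97M-V/def2-TZVP//B3LYP-D3(BJ)/def2-SVP in the gas phase came out 2.8 kcal/mol too high.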